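Start with what the forecaster could see: two structures, the bonds that change, the level and the medium, and no number of the calculation. You begin from the same view. Here is the step as drawn: `O=[S@@:2](c1ccco1)[O:5][CH2:1][CH:7]=[CH2:4]>>O=[S@:2](c1ccco1)([CH2:4][CH:7]=[CH2:1])=[O:5]`. As drawn, from left to right, this step is a [2,3] rearrangement of an allyl sulfinate to an allyl sulfone.

What can you read off the drawing? On the left, S2 carries the furan ring, a doubly bonded oxygen and O5, and O5 is joined to the allyl chain at C1. C7 links C1 to C4, and the double bond of the chain joins C7 to C4. On the right, C4 is bonded to S2, the double bond joins C7 to C1, and O5 is a second doubly bonded oxygen on S2. So C4-S2 forms and C1-O5 breaks, while C4-C7 drops to a single bond and C7-C1 rises to a double bond. O5-S2 rises to a double bond as well. At the transition state the reacting atoms S2, O5, C1, C7 and C4 form a ring of five atoms.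

What would somebody make of this with only the drawing to go on? The forecaster reasoned that a sulfone with two sulfur-oxygen double bonds should be far more stable than a sulfinate with a weak sulfur-oxygen single bond. It concluded that the step would be strongly exothermic. The forecaster inferred an early transition state that should resemble the reactant. The breaking C1-O5 should then be only modestly stretched, and the forming C4-S2 should still be long. The forecaster assumed a definite length for each of the two. What about the barrier? The forecaster reasoned that the furan ring would make the sulfur lone pair a little less nucleophilic and should raise the barrier slightly. It thought that the allyl group would give the cyclic array no extra help. Its single figure for the barrier would be the last thing to test.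

Now open the calculation and go through the same questions in turn. Take the breaking bond. In the optimised structures you find C1-O5 at 1.43 Å at the reactant end of the path and C1-O5 at 2.03 Å at the transition state. The forecast of 2.05 Å for C1-O5 was 0.02 Å too long, which counts as a hit.

And the forming bond? The computed path has C4-S2 at 1.83 Å at the product end of the path and C4-S2 at 2.53 Å at the transition state. The forecast of 2.45 Å for C4-S2 was 0.08 Å too short, which counts as a hit.

How far has each bond come at the saddle point? Lengths alone will not tell you, so you need a common scale. Here, bond orders are Wiberg bond orders in the IAO basis and charges are IAO charges, at B3LYP-D3(BJ)/def2-SVP. The saddle point carries C1-O5 with a bond order of 0.38 at the transition state and C4-S2 with a bond order of 0.22. C1-O5 stands at 60% of its change in bond order, and C4-S2 stands at 30% of its change in bond order. The two forming and breaking bonds have made 45% of their change in bond order on average. The blind forecast that the transition state would be early does not hold: the saddle point is central.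

Which of the two moves sooner? Along the path C1-O5 changes before C4-S2. How does the path run from end to end? Along the path the bonds change in one stage.

What about the other bonds of the rearrangement? At the saddle point you read C7-C1 with a bond order of 1.42 at the transition state, O5-S2 with a bond order of 1.00 and C4-C7 with a bond order of 1.51.

Then the charges, each beside the value in the reactant. On the oxygen you read a charge of -0.56 e on O5 at the reactant end of the path and a charge of -0.73 e on O5 at the transition state. On the sulfur you read a charge of 1.26 e on S2 at the reactant end of the path and a charge of 1.47 e on S2 at the transition state.

That leaves the energy. Note the convention: barriers are counted from the reactant at its lowest located minimum; unless something else is named they are given in enthalpy, in the gas phase, at ωB97M-V/def2-TZVP//B3LYP-D3(BJ)/def2-SVP. How do the two ends of the step compare? Between them stands a reaction energy in enthalpy between the separate, relaxed molecules of the two sides at ωB97M-V/def2-TZVP//B3LYP-D3(BJ)/def2-SVP in the gas phase that comes to -9.6 kcal/mol. And how high is the pass that joins them? The climb comes out as a barrier of 37.6 kcal/mol in enthalpy above the reactant at its lowest located minimum at ωB97M-V/def2-TZVP//B3LYP-D3(BJ)/def2-SVP in the gas phase. The blind forecast of 26.0 kcal/mol for the barrier in enthalpy above the reactant at its lowest located minimum at ωB97M-V/def2-TZVP//B3LYP-D3(BJ)/def2-SVP in the gas phase was 11.6 kcal/mol too low.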